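What sits on the reacting atoms? In `COC[N:7]=[N+:2]=[N-:5]` a chain of three nitrogens runs N7, N2, N5. N7 carries the methoxymethyl group, and N5 is the bare terminal nitrogen. In `c1cc([C:6]#[CH:3])co1` the triple bond joins C6 and C3. C6 carries the furan ring, and C3 carries a hydrogen. Each end of the triple bond can meet each end of the nitrogen chain, which leaves exactly two pairings to examine.

One pairing is drawn as `COC[N:7]=[N+:2]=[N-:5].c1cc([C:6]#[CH:3])co1>>COC[n:7]1[n:2][n:5][c:6](-c2ccoc2)[cH:3]1`: the new bonds are N7-C3 and N5-C6. Its name is the substituted carbon at terminal nitrogen path, for C6, the carbon bearing the furan ring, bonds to N5. The other pairing is drawn as `COC[N:7]=[N+:2]=[N-:5].c1cc([C:6]#[CH:3])co1>>COC[n:7]1[n:2][n:5][cH:3][c:6]1-c1ccoc1`: the new bonds are N7-C6 and N5-C3. Its name is the substituted carbon at substituted nitrogen path. Both products hold a ring of five atoms, three nitrogens and two carbons. In the product of this second pairing, the furan ring and the methoxymethyl group stand on the neighbouring ring atoms C6 and N7. In the product of the other pairing, C3 lies between C6 and N7.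

What should one expect from the structures alone? The forecaster mistakenly reasoned that N5 would carry the nucleophilic character of the azide and that N7 would be its electrophilic end, whereas in an azide the substituted nitrogen is the nucleophilic end and the terminal nitrogen the electrophilic one. It reasoned that the furan ring would conjugate with the triple bond, and that C6 would be the carbon best able to accept electron density. C3 was thought to be the electron-rich carbon. From those premises, the forecaster expected that N5 with C6 and N7 with C3 would give the better orbital pairing. It argued that the furan ring on the rival path would have to twist away from the methoxymethyl group, and that this penalty would point the same way. The forecaster judged that the substituted carbon at terminal nitrogen path would have the lower barrier.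

Ahead of any energy, one thing has to be fixed: the setting, unless another is named: electronic energy, ωB97M-V/def2-TZVP//B3LYP-D3(BJ)/def2-SVP, the gas phase, with a barrier measured from the separated molecules. Now the barriers of the two paths. The blind forecast that the substituted carbon at terminal nitrogen path would have the lower barrier does not hold: the barrier in electronic energy above the separated molecules at ωB97M-V/def2-TZVP//B3LYP-D3(BJ)/def2-SVP in the gas phase on the substituted carbon at substituted nitrogen path, 18.4 kcal/mol, and that on the substituted carbon at terminal nitrogen path, 19.2 kcal/mol, are about the same.

How wide is that gap? The barrier in electronic energy above the separated molecules at ωB97M-V/def2-TZVP//B3LYP-D3(BJ)/def2-SVP in the gas phase of the substituted carbon at terminal nitrogen path and that of the substituted carbon at substituted nitrogen path lie 0.8 kcal/mol apart, which counts as about the same. Does a gap of that size allow a ranking of the two paths? The substituted carbon at substituted nitrogen path and the substituted carbon at terminal nitrogen path lie too close to name a winner.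

What do the two saddle points look like, then, and how is progress to be judged? One convention is needed here: by bond order is meant the Wiberg bond order in the IAO basis, by charge the IAO charge, at B3LYP-D3(BJ)/def2-SVP.

Take the path to `COC[n:7]1[cH:3][c:6](-c2ccoc2)[n:5][n:2]1`, where the reacting atoms form a ring of five atoms at the transition state. Which of its two new bonds has the smaller separation there? N7-C3 at the transition state of the substituted carbon at terminal nitrogen path, 2.16 Å, is shorter than N5-C6, 2.25 Å. Does a difference in length mean that one bond has come further? At the transition state of the substituted carbon at terminal nitrogen path, N7-C3 and N5-C6 are about equally far along.

Both questions now go to the path toward `COC[n:7]1[n:2][n:5][cH:3][c:6]1-c1ccoc1`. N5-C3 at the transition state of the substituted carbon at substituted nitrogen path, 2.11 Å, is shorter than N7-C6, 2.24 Å, and N5-C3 and N7-C6 are about equally far along at the transition state of the substituted carbon at substituted nitrogen path.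

Where do these saddle points stand on the way from the separated molecules to the ring? The transition state is early in both paths.

Do the nitrogen ends carry different charges on the two paths? The two paths are about the same in the charge on N7 and the charge on N5, all at the transition state. The carbons remain to be asked about. The calculation has C3 with a charge of -0.20 e at the transition state of the substituted carbon at terminal nitrogen path and C6 with a charge of -0.05 e. The rival path has C6 with a charge of -0.01 e at the transition state of the substituted carbon at substituted nitrogen path and C3 with a charge of -0.21 e.

What about the two closed rings, once each product has relaxed? The reaction energy in electronic energy between the separate, relaxed molecules of the two sides at ωB97M-V/def2-TZVP//B3LYP-D3(BJ)/def2-SVP in the gas phase on the substituted carbon at substituted nitrogen path, -75.6 kcal/mol, and that on the substituted carbon at terminal nitrogen path, -74.7 kcal/mol, are about the same.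

How do the two barriers stand at the level of the geometries? The barrier in electronic energy above the separated molecules at B3LYP-D3(BJ)/def2-SVP in the gas phase on the substituted carbon at substituted nitrogen path, 12.7 kcal/mol, and that on the substituted carbon at terminal nitrogen path, 13.3 kcal/mol, are about the same.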